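Start at the reactant end of the path, with two molecules, and accept only what the drawing shows. Drawn, the reaction is `Brc1ccc([C:5]#[N+:3][S-:4])cc1.C[C:1]#[C:7]Br>>C[c:1]1[c:5](-c2ccc(Br)cc2)[n:3][s:4][c:7]1Br`.

As drawn, from left to right, this step is a 1,3-dipolar cycloaddition of a nitrile sulfide to an alkyne.

Check the atoms one at a time. In `[S-:4][N+:3]#[C:5]c1ccc(Br)cc1`, C5 carries a benzene ring with a bromine on it and is joined by a triple bond to N3. N3 holds a formal positive charge and is singly bonded to S4, which holds a formal negative charge. In `C[C:1]#[C:7]Br`, a triple bond joins C1 and C7; C1 carries a methyl group and C7 carries a bromine. No bond joins the two molecules at this end.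

Now the right side of the arrow, read just as sceptically. The product is drawn with a five-membered ring. Two bonds form: C5-C1 and S4-C7. The labels fix which end goes where: C5 meets the carbon with the methyl group, and S4 meets the carbon with the bromine. Each ring carbon keeps what it carried: the methyl group on C1, the benzene ring on C5, the bromine on C7. C5-N3 and C1-C7 both stand in that ring as well, each drawn as a triple bond on the left.

That much the drawing guarantees. Any figure needs its terms stated. Here, energies are given in electronic energy at B3LYP-D3(BJ)/def2-SVP in the gas phase, unless something else is named, and a barrier is counted from the complex of the two partners. Likewise, the bond orders are of Wiberg's kind, in the IAO basis and the charges are IAO charges.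

Where does the transition state lie? The transition state lies at 24% of the stretch of the path in which the bonds change.

How far apart do C5 and C1, and S4 and C7, stand there? 24% into the stretch of the path in which the bonds change, the electronic energy at B3LYP-D3(BJ)/def2-SVP in the gas phase stands at 18.4 kcal/mol above the complex of the two partners; C5-C1 is 2.42 Å long (bond order 0.19), S4-C7 is 2.63 Å long (0.24).

How high is that saddle point, then? The climb to it comes out as an 18.4 kcal/mol barrier in electronic energy above the complex of the two partners at B3LYP-D3(BJ)/def2-SVP in the gas phase. Beside it, a second treatment sets a 20.1 kcal/mol barrier in electronic energy above the complex of the two partners at ωB97M-V/def2-TZVP//B3LYP-D3(BJ)/def2-SVP in the gas phase.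

How far have the bond changes come at the saddle point? Judged by how far the bond changes have come, the transition state is early. A plain statement of the whole stretch belongs here too: along the path the bonds change in one stage.

Then look again at C5 and C1, and at S4 and C7: what stands between them at a point past the saddle? 75% into the stretch of the path in which the bonds change, the electronic energy at B3LYP-D3(BJ)/def2-SVP in the gas phase stands at 26.6 kcal/mol below the complex of the two partners; C5-C1 is 1.69 Å long (bond order 0.94), S4-C7 is 2.15 Å long (0.87).

At 75% of that stretch the path is not yet at its end: the energy there lies 46.2 kcal/mol above the minimum at the product end of the path. The calculation gives a reaction energy of -72.8 kcal/mol in electronic energy between the minima at the two ends of the path at B3LYP-D3(BJ)/def2-SVP in the gas phase. B3LYP-D3(BJ)/def2-SVP puts this step's reaction energy too high: on the same geometries ωB97M-V/def2-TZVP gives -82.3 kcal/mol.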